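`O=[C:8]1[CH2:9][C@H:6](c2ccncc2)[O:1]1>>O=[C:8]=[O:1].c1cc([CH:6]=[CH2:9])ccn1`

`COC(=O)[C@H:6]1[CH2:9][C:8](=O)[O:1]1>>COC(=O)[CH:6]=[CH2:9].O=[C:8]=[O:1]`

The two reactions shown share their class: either one, taken from left to right as drawn, is a loss of carbon dioxide from a beta-lactone ([2+2] cycloreversion to an alkene).

The single change between the two drawings is the group on C6: a pyridine ring joined through the ring carbon opposite its nitrogen in the 4-pyridyl member, a methyl ester joined through its carbonyl carbon in the methoxycarbonyl member. On the left-hand side of each reaction stands one molecule, a four-membered lactone. Its ring runs O1, C8, C9, C6 and back to O1. C8 is the ring's carbonyl carbon, C9 its methylene, and C6 the carbon that holds the group and one hydrogen. On the right-hand side of each stand two molecules: carbon dioxide, built from C8, O1 and the carbonyl oxygen, and an alkene, built from C6 and C9. In both members, C9-C8 and C6-O1 are gone. C9-C6 rises to a double bond, and so does O1-C8. On the left-hand side the group sits directly on C6, a ring atom whose bonds change. On the right-hand side it sits on C6 as well, now one end of the alkene, with C9 the methylene end.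

Structures are not part of the comparison: reactants and products are those optimised at B3LYP-D3(BJ)/def2-SVP for both levels; the four reaction energies are electronic energies, computed for the gas phase; two reaction energies within 1.0 kcal/mol of each other are too close to call; otherwise the more negative one is named as the lower; right-hand side less left-hand side, taken between the separate, relaxed molecules of the two sides: that is either member's reaction energy.

At B3LYP-D3(BJ)/def2-SVP the 4-pyridyl member shows a reaction energy of -11.8 kcal/mol, the methoxycarbonyl member one of -13.9 kcal/mol; the two differ by 2.1 kcal/mol, with the methoxycarbonyl member the lower.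

The reaction energies at ωB97M-V/def2-TZVP are -10.2 kcal/mol (the 4-pyridyl member) and -13.0 kcal/mol (the methoxycarbonyl member): the methoxycarbonyl member is lower in reaction energy by 2.8 kcal/mol.

Run the methoxycarbonyl member's reaction forwards and the 4-pyridyl member's backwards, on paper: the energy of that exchange is the methoxycarbonyl member's reaction energy less the 4-pyridyl member's.

Putting ωB97M-V/def2-TZVP in place of B3LYP-D3(BJ)/def2-SVP shifts the 4-pyridyl member's reaction energy by +1.6 kcal/mol and the methoxycarbonyl member's by +0.9 kcal/mol; the difference reads -2.1 kcal/mol at B3LYP-D3(BJ)/def2-SVP and -2.8 kcal/mol at ωB97M-V/def2-TZVP and so changes by 0.7 kcal/mol.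

Within the class (196 counted pairs from 106 reactions), signs aside, the median is 1.2 kcal/mol for a reaction energy's shift and 0.5 kcal/mol for a difference's change, and 0.9 kcal/mol bounds the change in eight pairs out of ten; ranking is possible at B3LYP-D3(BJ)/def2-SVP for 140 pairs: at ωB97M-V/def2-TZVP the ranking comes out the same in 132, opposite in none, too close to call in 8; that count includes this pair.

For a pair of the class that was not counted, take the difference at ωB97M-V/def2-TZVP to be its value at B3LYP-D3(BJ)/def2-SVP: within 0.9 kcal/mol of that value eight times out of ten; the ranking is kept in 132 of 140 ranked pairs; single reaction energies are shifted at least twice as much, 1.2 kcal/mol against 0.5 kcal/mol in the median; the accuracy of either level is not what these counts test.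

The rule, applied to this pair, misses by 0.7 kcal/mol, within the 0.9 kcal/mol allowed; the methoxycarbonyl member stays the lower member, at B3LYP-D3(BJ)/def2-SVP and at ωB97M-V/def2-TZVP.

How often such an estimate holds was counted on some computed cases of the class; for further cases it may hold less often.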